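How do these two molecules combine, and how high is the barrier for that step?

Start from the drawing: `C=C[C:7]#[N+:9][O-:1].COC(=O)C1=CC(=O)[CH:6]=[CH:8]C1=O>>C=C[C:7]1=[N:9][O:1][C@H:8]2C(=O)C(C(=O)OC)=CC(=O)[C@@H:6]12`. On the left stands a nitrile oxide. C7 carries a vinyl group and is triple-bonded to N9, which bears a formal plus charge, and N9 is bonded to O1, which bears a formal minus charge. So this molecule offers a chain of three atoms with a carbon at one end and an oxygen at the other.

The second molecule is a quinone: a six-membered ring with two carbonyl groups opposite each other and two carbon-carbon double bonds. One of those double bonds has a methyl ester group on one of its carbons. The other is C6-C8, and each of its two carbons carries one hydrogen and is bonded to a ring carbonyl carbon. The carbonyl beside C8 is attached to the ring carbon with the ester group, and the carbonyl beside C6 is attached to the ring carbon with a hydrogen.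

Now read the right-hand side. C7-C6 forms and O1-C8 forms, so the chain closes onto the quinone. The product holds a new five-membered ring of C7, N9, O1, C8 and C6, and that ring shares the edge C6-C8 with the six-membered ring. C6-C8 drops to a single bond, and C7-N9 goes from a triple to a double bond. All of this belongs to one step, and at its saddle point the reacting atoms form a ring of five atoms.

So how high is that step?

Energies are electronic, at B3LYP-D3(BJ)/def2-SVP; the barrier is counted from the complex of the two partners; each number in a solvent rests on single points at the gas-phase geometries and is set against the gas phase; 0.5 kcal/mol or less counts as about the same. For this addition the calculation finds a barrier of 13.7 kcal/mol in the gas phase. The vinyl group on C7 and the ester group on the ring stand outside the bonds that change. With the conductor-like model, acetonitrile raises the barrier by 0.1 kcal/mol; toluene leaves it unchanged to the tenth of a kcal/mol: both count as about the same as in the gas phase. With SMD, acetonitrile leaves the barrier unchanged to the tenth of a kcal/mol; toluene raises it by 0.4 kcal/mol: both count as about the same as in the gas phase. For each solvent the two continuum models, the conductor-like one and SMD, give barriers within 0.5 kcal/mol of each other. Charges are IAO charges. The labelled atoms are C7, N9 and O1 of the nitrile oxide and C6 and C8 of the quinone ring: C7-C6 and O1-C8 form between them, C6-C8 drops to a single bond, and C7-N9 goes from a triple to a double bond. The labelled atoms bear about as much charge, whatever its sign, at the transition state as at the reactant end of the path. Of every 100 steps computed alike whose labelled atoms bear about as much charge, signs aside, at the transition state, acetonitrile in the conductor-like model lowers the barrier in 51, leaves it about the same in 33 and raises it in 16: this step is one of the 33 with about the same barrier; in SMD acetonitrile leaves this step's barrier about the same.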